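The forecaster could see the drawn structures, the bonds that change, the level, the medium and what was asked. What it could not see was any number of the calculation. The reaction stood before it like this: `CC(=O)c1cc[n:3]cc1.C=C[CH2:5][Br:2]>>C=C[CH2:5][n+:3]1ccc(C(C)=O)cc1.[Br-:2]`.

The step drawn here, read from left to right, is a Menshutkin-type alkylation of an azine at nitrogen by an alkyl halide.

Partner A is `CC(=O)c1cc[n:3]cc1`, which bears N3, and partner B is `C=C[CH2:5][Br:2]`, which bears Br2 and C5.

What do the structures show? N3 is the ring nitrogen, and the acetyl group sits on the ring carbon para to it. C5 is the methylene carbon, bonded to Br2 on one side and to the vinyl group on the other. N3-C5 forms and C5-Br2 breaks. The left side is neutral, while the right side carries a positive charge on N3 and a negative one on Br2.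

How high should the barrier be? The forecaster reasoned that the acetyl group would make the lone pair of N3 less available and raise the barrier. It reasoned that the vinyl group would spread the positive charge developing at C5, and that the easily reached carbon should also lower the barrier. Bromide should leave readily in the polar medium. The forecaster thought that this medium would favour a transition state with separating charge. From these effects the forecaster inferred a single figure for the barrier.

What should the transition state look like? The forecaster pictured a backside displacement at C5 with both bonds appreciably stretched. It expected C5-Br2 to be elongated well past its equilibrium value. It expected N3-C5 to remain considerably longer than its final value. The forecaster concluded that a charge-separating step and a moderately strong nucleophile would give a central transition state.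

Now the climb, as the calculation has it. Throughout, energies are given in electronic energy at ωB97M-V/def2-TZVP//B3LYP-D3(BJ)/ma-def2-SVP (with p functions on hydrogen) in a conductor-like polarizable continuum model of acetonitrile, unless something else is named, and a barrier is counted from the separated molecules; the geometries were optimised in that medium too. The next question is how the cost divides between the two partners. The 0.3 kcal/mol of electronic energy to distort partner A, the 14.2 kcal/mol of electronic energy to distort partner B and the electronic interaction energy of -7.1 kcal/mol between them add up to the barrier of 7.4 kcal/mol in electronic energy above the separated molecules at B3LYP-D3(BJ)/ma-def2-SVP (with p functions on hydrogen) in a conductor-like polarizable continuum model of acetonitrile. The other figure for the step is a 14.6 kcal/mol barrier in electronic energy above the separated molecules at ωB97M-V/def2-TZVP//B3LYP-D3(BJ)/ma-def2-SVP (with p functions on hydrogen) in a conductor-like polarizable continuum model of acetonitrile. The blind forecast of 17.0 kcal/mol for the barrier in electronic energy above the separated molecules at ωB97M-V/def2-TZVP//B3LYP-D3(BJ)/ma-def2-SVP (with p functions on hydrogen) in a conductor-like polarizable continuum model of acetonitrile lies 2.4 kcal/mol over the calculated value.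

And the two ends of the step? The calculation places them apart by a reaction energy in electronic energy between the separate, relaxed molecules of the two sides at ωB97M-V/def2-TZVP//B3LYP-D3(BJ)/ma-def2-SVP (with p functions on hydrogen) in a conductor-like polarizable continuum model of acetonitrile that comes to -14.9 kcal/mol.

Next comes the geometry. Along the path the bonds change in one stage. The bond that breaks begins with C5-Br2 measuring 2.01 Å at the reactant end of the path. The optimised saddle structure has C5-Br2 measuring 2.55 Å at the transition state. The forecast of 2.50 Å for C5-Br2 is 0.05 Å shorter than the calculated value and counts as a hit.

The bond that forms comes next, with N3-C5 measuring 2.30 Å. The forecast of 2.10 Å for N3-C5 is 0.20 Å shorter than the calculated value. The same bond ends with N3-C5 measuring 1.49 Å at the product end of the path.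

What happens to the electrons on the way? The bond orders are of Wiberg's kind, in the IAO basis and the charges are IAO charges, at B3LYP-D3(BJ)/ma-def2-SVP (with p functions on hydrogen). The reactant end has Br2 with a charge of -0.14 e at the reactant end of the path, and the transition state has Br2 with a charge of -0.63 e at the transition state.

How far have the bonds come at that point? The computed structure has a bond order of 0.24 for N3-C5 and a bond order of 0.43 for C5-Br2. N3-C5 has made 26% of its change in bond order, and C5-Br2 has made 55% of its change in bond order. The two forming and breaking bonds have made 40% of their change in bond order on average. On the position along the path, the blind forecast that the transition state would be central holds: the transition state is central.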